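`CC[c:7]1o[cH:5][cH:3][cH:1]1.O=[N+]([O-])[CH:6]=[CH2:9]`

I start with the bonds. C7-C9 forms. C5-C6 forms. These two new bonds join `CC[c:7]1[cH:1][cH:3][cH:5]o1` and `[CH2:9]=[CH:6][N+](=O)[O-]` into `CC[C@:7]12[CH:1]=[CH:3][C@H:5](O1)[C@@H:6]([N+](=O)[O-])[CH2:9]2`. Next, the bonds already there. C7-C1 drops to a single bond. C3-C5 drops to a single bond. C9-C6 drops to a single bond. C1-C3 rises to a double bond. I count the reacting atoms: C7, C1, C3, C5, C6, C9. At the transition state they form a ring of six atoms, and its shape is endo. C7 carries the ethyl group and C6 carries the nitro group. That is the step as drawn.

Now the questions. How high is the saddle point? And from where do I count it? Two molecules come in, and they can meet in a complex on the way. That gives me two starting points for one and the same saddle point. I fix the convention before any number: barriers are counted from the separated molecules; unless something else is named they are given in electronic energy, in the gas phase, at ωB97M-V/def2-TZVP//B3LYP-D3(BJ)/def2-SVP.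

With the two molecules apart as my start, the calculation gives a barrier in electronic energy above the separated molecules at ωB97M-V/def2-TZVP//B3LYP-D3(BJ)/def2-SVP in the gas phase that comes to 14.1 kcal/mol. What does the same saddle point come to from the other starting point? Now I find a barrier in electronic energy above the complex of the two partners at ωB97M-V/def2-TZVP//B3LYP-D3(BJ)/def2-SVP in the gas phase that comes to 19.4 kcal/mol. How far apart do the two zeros lie at the level of the geometry itself? There, counted from the complex of the two partners the barrier in electronic energy at B3LYP-D3(BJ)/def2-SVP in the gas phase is 7.3 kcal/mol higher than counted from the separated molecules. One caution: in a basis of this size each partner borrows the other's basis functions once the two are close, which lowers the complex and the transition state by a few kcal/mol against the separated molecules (basis-set superposition).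

Next question: what do other levels make of the same geometries? I go back to the molecules apart and set all the levels side by side: the barrier in electronic energy above the separated molecules in the gas phase, always with the saddle point and the minima on both sides as optimised at B3LYP-D3(BJ)/def2-SVP, comes to 10.1 kcal/mol at B3LYP-D3(BJ)/def2-SVP, 9.3 kcal/mol at B3LYP-D3(BJ)/6-31G(d), 13.8 kcal/mol at M06-2X/def2-TZVP, 6.4 kcal/mol at PBE0-D3(BJ)/def2-SVP and 14.1 kcal/mol at ωB97M-V/def2-TZVP. Then I take the shifts one at a time, each against the geometry's own level. For the other small basis, in electronic energy in the gas phase, the change from B3LYP-D3(BJ)/def2-SVP to B3LYP-D3(BJ)/6-31G(d)//B3LYP-D3(BJ)/def2-SVP moves the barrier, counted from the separated molecules, by 0.8 kcal/mol, which counts as about the same. The next functional comes with a triple-zeta basis, and in electronic energy in the gas phase, the change from B3LYP-D3(BJ)/def2-SVP to M06-2X/def2-TZVP//B3LYP-D3(BJ)/def2-SVP raises the barrier, counted from the separated molecules, by 3.8 kcal/mol. One functional is left, and in electronic energy in the gas phase, the change from B3LYP-D3(BJ)/def2-SVP to PBE0-D3(BJ)/def2-SVP//B3LYP-D3(BJ)/def2-SVP lowers the barrier, counted from the separated molecules, by 3.7 kcal/mol.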